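How high is the barrier when these two molecules react, and what does the transition state look like?

A forecaster seeing `[CH:4]#[N+:1][CH2-:6].Clc1ccccc1C[C:7]#[CH:9]>>Clc1ccccc1C[C:7]1=[CH:9][CH2:6][N:1]=[CH:4]1` would look at C4 and C6 on either side of N1, the two carbons where the new bonds would have to start. As drawn, from left to right, this step is a 1,3-dipolar cycloaddition of a nitrile ylide to an alkyne. Partner A is `[CH:4]#[N+:1][CH2-:6]`, which bears N1, C4 and C6, and partner B is `[CH:9]#[C:7]Cc1ccccc1Cl`, which bears C7 and C9. Read the drawing slowly, because it tells you a good deal before any calculation. C4 is joined to N1 by a triple bond, and N1 is joined to C6. Partner B ends in a triple bond between C7 and C9, with a hydrogen on C9 and the chlorobenzyl group on C7. Two bonds form, C4-C7 and C6-C9. The product holds a five-membered ring.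

Now follow the forecaster's reasoning. The forecaster reasoned that C6 would be the strongly nucleophilic end of the dipole, and that C4 would be the more electrophilic end, but was probably mistaken, since the nucleophilic end of a simple nitrile ylide is usually the nitrile carbon, here C4. It reasoned that C9 would be the open, less substituted end of an unactivated alkyne, and that C6 should land there. The forecaster expected a markedly asynchronous transition state, with C6-C9 advanced and C4-C7 trailing and still long. The forecaster argued that a small gap between the frontier orbitals of dipole and alkyne should keep the electronic barrier down. It reasoned that bringing two molecules together would cost translational and rotational entropy, and that this cost should raise the free-energy barrier above the enthalpic one. The forecaster concluded that a highly reactive dipole and a strongly exothermic reaction should place the transition state early, with both forming bonds still long.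

Now we can turn to the calculation, which is a good model and still only a model. Let us take the geometry before the energies. The saddle point it locates has a single imaginary frequency of 422i cm-1. The path has a single stage.

Begin with the bond that joins C6 to C9. The optimised structure has a C6-C9 distance of 2.45 Å at the transition state. The forecast of 2.25 Å for C6-C9 turned out 0.20 Å too short. For comparison, the same pair of atoms ends up with a C6-C9 distance of 1.50 Å at the product end of the path.

Now go to the other new bond, the one that joins C4 to C7. Here the saddle point has a C4-C7 distance of 2.44 Å at the transition state. The forecast of 2.75 Å for C4-C7 turned out 0.31 Å too long. The same pair of atoms ends up with a C4-C7 distance of 1.48 Å at the product end of the path. Put the two side by side: C4-C7 at the transition state, 2.44 Å, and C6-C9, 2.45 Å, are about the same.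

A distance tells you where two atoms stand, but you also want to know how much bond exists between them. So we need a scale, and here it is: by bond order is meant the Wiberg bond order in the IAO basis, by charge the IAO charge, at B3LYP-D3(BJ)/def2-SVP. On that scale the saddle point has C4-C7 with a bond order of 0.21 at the transition state and C6-C9 with a bond order of 0.22. The two forming bonds have made 20% of their change in bond order on average. The blind forecast that the transition state would be early holds: this is an early transition state.

Take each new bond on its own as well. C4-C7 stands at 19% of its change in bond order at the transition state, and C6-C9 stands at 21% of its change in bond order. At the transition state, C6-C9 and C4-C7 are about equally far along, with a synchronicity of 0.95 at the transition state. The motion across the saddle point speaks in its own terms: C4-C7 makes up 48% of the stretching of the two forming bonds in the imaginary mode. Inside the partners, the same structure has C7-C9 with a bond order of 2.64 at the transition state and N1-C6 with a bond order of 1.47.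

That leaves the height, the part of your question we have kept for the end. One convention covers the energies from here on: the setting, unless another is named: free energy (low modes after Grimme, 1 atm), ωB97M-V/def2-TZVP//B3LYP-D3(BJ)/def2-SVP, the gas phase, with a barrier measured from the separated molecules. Start with the electronic climb, which the calculation puts at a barrier of 5.9 kcal/mol at B3LYP-D3(BJ)/def2-SVP in the gas phase, in electronic energy, above the separated molecules. You can split that climb into what each partner pays to change shape and what the two get back from meeting. The 10.6 kcal/mol of electronic energy to distort partner A, the 7.1 kcal/mol of electronic energy to distort partner B and the electronic interaction energy of -11.8 kcal/mol between them add up to the barrier of 5.9 kcal/mol in electronic energy above the separated molecules at B3LYP-D3(BJ)/def2-SVP in the gas phase. Compare the two partners next: the electronic distortion energy of partner A at B3LYP-D3(BJ)/def2-SVP in the gas phase, 10.6 kcal/mol, is larger than that of partner B, 7.1 kcal/mol. Across the whole step, from one side of the drawing to the other, there is a reaction energy of -75.9 kcal/mol at ωB97M-V/def2-TZVP//B3LYP-D3(BJ)/def2-SVP in the gas phase, in free energy (low modes after Grimme, 1 atm), between the separate, relaxed molecules of the two sides. For the height you asked about, the computed answer is a barrier of 21.6 kcal/mol at ωB97M-V/def2-TZVP//B3LYP-D3(BJ)/def2-SVP in the gas phase, in free energy (low modes after Grimme, 1 atm), above the separated molecules. The blind forecast of 19.0 kcal/mol for the barrier in free energy (low modes after Grimme, 1 atm) above the separated molecules at ωB97M-V/def2-TZVP//B3LYP-D3(BJ)/def2-SVP in the gas phase turned out 2.6 kcal/mol too low.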